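The diene `C/[CH:4]=[CH:1]/[CH:6]=[CH:2]/OC(C)=O` carries an acetoxy group on C2 and a methyl group on C4, its two terminal carbons; C6 and C1 lie between them. In the partner `[CH2:8]=[CH:3]C(=O)C(F)(F)F` the trifluoroacetyl group sits on C3, and C8 is an unsubstituted methylene end. In the product `CC(=O)O[C@@H:2]1[CH:6]=[CH:1][C@H:4](C)[CH2:8][C@H:3]1C(=O)C(F)(F)F` two new bonds stand, C2-C3 and C4-C8, and a cyclohexene results that holds the acetoxy and trifluoroacetyl groups on neighbouring carbons. The saddle point treated here is the exo one, with a ring of six reacting atoms.

The forecaster reasoned that the trifluoromethyl group makes the ketone a stronger acceptor than an ordinary one. It reasoned that the acetoxy and methyl groups push up the diene's highest occupied orbital. This pairing was expected to bring the barrier down against an unactivated case, while reaching the s-cis form of the diene was expected to cost something. For the reaction energy the forecaster argued that two pi bonds are traded for two sigma bonds, and that the neighbouring substituents would take back a part of the release.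

A convention is needed before any energy is quoted: what follows is electronic energy at ωB97M-V/def2-TZVP on geometries from B3LYP-D3(BJ)/def2-SVP in the gas phase wherever nothing else is named, with each barrier counted from the separated molecules. On these terms the calculation finds a 14.0 kcal/mol barrier in electronic energy above the separated molecules at ωB97M-V/def2-TZVP//B3LYP-D3(BJ)/def2-SVP in the gas phase. The blind forecast of 15.5 kcal/mol for the barrier in electronic energy above the separated molecules at ωB97M-V/def2-TZVP//B3LYP-D3(BJ)/def2-SVP in the gas phase was 1.5 kcal/mol too high, which counts as a hit. For the energy of the whole step, the blind forecast of -36.0 kcal/mol for the reaction energy in electronic energy between the separate, relaxed molecules of the two sides at ωB97M-V/def2-TZVP//B3LYP-D3(BJ)/def2-SVP in the gas phase was 9.5 kcal/mol too high.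

The same saddle point carries other figures once the kind of energy is changed. With vibrations at rest included, the result is a 15.9 kcal/mol barrier in electronic energy with zero-point energy above the separated molecules at ωB97M-V/def2-TZVP//B3LYP-D3(BJ)/def2-SVP in the gas phase. The enthalpy count comes to a 15.0 kcal/mol barrier in enthalpy above the separated molecules at ωB97M-V/def2-TZVP//B3LYP-D3(BJ)/def2-SVP in the gas phase. The free energy of activation is the difference in free energy between the transition state and the chosen starting point, thermal and entropic terms included, at a stated standard state. In its plainest form the step has a 30.7 kcal/mol barrier in free energy (harmonic, 1 atm) above the separated molecules at ωB97M-V/def2-TZVP//B3LYP-D3(BJ)/def2-SVP in the gas phase. Changing both the treatment of the low modes and the standard state leads to a 29.2 kcal/mol barrier in free energy (low modes after Grimme, 1 M) above the separated molecules at ωB97M-V/def2-TZVP//B3LYP-D3(BJ)/def2-SVP in the gas phase.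

There remains the starting point of the count. From the other zero the computed climb is a 14.5 kcal/mol barrier in electronic energy above the complex of the two partners at ωB97M-V/def2-TZVP//B3LYP-D3(BJ)/def2-SVP in the gas phase. At the level of the geometries, counted from the complex of the two partners the barrier in electronic energy at B3LYP-D3(BJ)/def2-SVP in the gas phase is 4.4 kcal/mol higher than counted from the separated molecules. Keep basis-set superposition in mind: with a double-zeta basis, partners that sit close use each other's basis functions, so the complex and the saddle point both come out a few kcal/mol too low relative to the separated molecules.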